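`C=[C:9]=[CH:4]C.C#[C:8][C:7](C)=O`

Two bonds have to be made, C7-C9 and C8-C4, and one has to be broken, C7-C8, in the reaction `C=[C:9]=[CH:4]C.C#[C:8][C:7](C)=O>>C#[C:8][C@H:4](C)[C:9](=C)[C:7](C)=O`.

What changes in this step is this: two carbon-carbon bonds form, a carbon-carbon bond breaks and a carbon-carbon double bond becomes a single bond; the class of this step holds steps that start from two molecules, taken from a public data set and computed anew, that share one pattern of such changes with it.

The sorting looks at the changing bonds and at which of them share an atom, at nothing beyond in the molecules; the members hold up to 10 non-hydrogen atoms.

What are the two molecules? The first, `C=[C:9]=[CH:4]C`, is an allene. Its central carbon C9 carries one double bond to C4 and another to a methylene end, and C4 bears a methyl group and one hydrogen. The second, `C#[C:8][C:7](C)=O`, is a ketone with a terminal alkyne on its carbonyl carbon. C7 is that carbonyl carbon: it bears the oxygen and a methyl group, and it is bonded to C8, the inner carbon of the triple bond.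

What becomes of the allene's double bond at C4? C4-C9 drops to a single bond.

Which ring appears along the way? At the saddle point the reacting atoms C4, C9, C7 and C8 form a ring of four atoms.

What is new in the product, `C#[C:8][C@H:4](C)[C:9](=C)[C:7](C)=O`? C9 now bears the acetyl group through the new C7-C9 bond. C4 is a stereocentre as drawn, and it now bears the ethynyl group through the new C8-C4 bond, beside its methyl group and hydrogen.

In this class two molecules meet at the saddle point; its barriers here are measured from the separated molecules, at B3LYP-D3(BJ)/def2-SVP, gas phase, on that level's own geometries and harmonic frequencies.

At absolute zero the vibrations still hold energy, the zero-point energy; its change up to the saddle point corrects the electronic barrier.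

A correction of +0.8 kcal/mol leads from this step's barrier of 49.9 kcal/mol in electronic energy to 50.7 kcal/mol with zero-point energy.

186 steps of the class are counted: their median correction is +0.9 kcal/mol, and four of five run from +0.1 kcal/mol to +1.5 kcal/mol; this step's correction lies inside that range.

For a further step of the class: its electronic barrier plus 0.9 kcal/mol, margin 0.8 kcal/mol: enough in at least four of five counted steps.

This step's own sum, 50.8 kcal/mol, misses the computed 50.7 kcal/mol by 0.1 kcal/mol: inside the margin.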